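`CC(=O)/[CH:9]=[CH:8]/[CH:1]=[CH2:4].FC[CH:7]=[O:5]`

Reading the drawing first: an acetyl group sits directly on C9, one terminus of the diene, and the other terminus, C4, is a plain methylene end. In the aldehyde, the fluoromethyl group sits on C7, the carbonyl carbon, and O5 is bonded to C7 alone. The whole step as drawn: `CC(=O)/[CH:9]=[CH:8]/[CH:1]=[CH2:4].FC[CH:7]=[O:5]>>CC(=O)[C@@H:9]1[CH:8]=[CH:1][CH2:4][O:5][C@H:7]1CF`.

As drawn, from left to right, this step is a hetero-Diels-Alder reaction of a diene with a heterodienophile.

Two bonds form, C9-C7 and C4-O5, and the product carries a six-membered ring made of C9, C8, C1, C4, O5 and C7. The acetyl and fluoromethyl groups end up on the neighbouring ring atoms C9 and C7. In the drawing, C7-O5, C9-C8 and C1-C4 each drop to a single bond, and C8-C1 rises to a double bond.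

At the saddle point the reacting atoms form a ring of six atoms, and its shape is exo, with the acetyl carbonyl group s-trans to the reacting C9-C8 double bond. That saddle point and the minima on both sides were optimised at B3LYP-D3(BJ)/def2-SVP in the gas phase; each of the other levels is a single point on those geometries. How high is the barrier at the level of the geometries? What do the other levels give on the same structures? And how far does each one differ from the first?

Unless the sentence names something else, read every energy as electronic energy at B3LYP-D3(BJ)/def2-SVP in the gas phase and every barrier as measured from the separated molecules. The step starts with a 16.3 kcal/mol barrier above the separated molecules, in electronic energy at B3LYP-D3(BJ)/def2-SVP in the gas phase.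

The single points come as two pairs, each pair being one functional with two basis sets. The first pair opens with a 14.8 kcal/mol barrier above the separated molecules, in electronic energy at PBE0-D3(BJ)/def2-SVP//B3LYP-D3(BJ)/def2-SVP in the gas phase. Its partner has an 18.9 kcal/mol barrier above the separated molecules, in electronic energy at PBE0-D3(BJ)/def2-TZVP//B3LYP-D3(BJ)/def2-SVP in the gas phase. The second pair opens with an 18.3 kcal/mol barrier above the separated molecules, in electronic energy at M06-2X/6-31G(d)//B3LYP-D3(BJ)/def2-SVP in the gas phase. Its partner has a 22.5 kcal/mol barrier above the separated molecules, in electronic energy at M06-2X/def2-TZVP//B3LYP-D3(BJ)/def2-SVP in the gas phase.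

Now the reaction energies, in the same order. The reference entry is a reaction energy of -25.5 kcal/mol between the separate, relaxed molecules of the two sides, in electronic energy at B3LYP-D3(BJ)/def2-SVP in the gas phase. The first pair starts with a reaction energy of -33.8 kcal/mol between the separate, relaxed molecules of the two sides, in electronic energy at PBE0-D3(BJ)/def2-SVP//B3LYP-D3(BJ)/def2-SVP in the gas phase. Its partner has a reaction energy of -27.2 kcal/mol between the separate, relaxed molecules of the two sides, in electronic energy at PBE0-D3(BJ)/def2-TZVP//B3LYP-D3(BJ)/def2-SVP in the gas phase. The second pair starts with a reaction energy of -32.6 kcal/mol between the separate, relaxed molecules of the two sides, in electronic energy at M06-2X/6-31G(d)//B3LYP-D3(BJ)/def2-SVP in the gas phase. Its partner has a reaction energy of -26.8 kcal/mol between the separate, relaxed molecules of the two sides, in electronic energy at M06-2X/def2-TZVP//B3LYP-D3(BJ)/def2-SVP in the gas phase.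

Back to the saddle point, for the shifts, each level against the one that produced the geometries. Taking the first pair, with B3LYP-D3(BJ)/def2-SVP as the reference, PBE0-D3(BJ)/def2-SVP//B3LYP-D3(BJ)/def2-SVP gives a barrier, counted from the separated molecules, that is 1.5 kcal/mol lower, in electronic energy in the gas phase. For its partner, with B3LYP-D3(BJ)/def2-SVP as the reference, PBE0-D3(BJ)/def2-TZVP//B3LYP-D3(BJ)/def2-SVP gives a barrier, counted from the separated molecules, that is 2.6 kcal/mol higher, in electronic energy in the gas phase. Moving to the second pair, with B3LYP-D3(BJ)/def2-SVP as the reference, M06-2X/6-31G(d)//B3LYP-D3(BJ)/def2-SVP gives a barrier, counted from the separated molecules, that is 2.0 kcal/mol higher, in electronic energy in the gas phase. And for the last entry, with B3LYP-D3(BJ)/def2-SVP as the reference, M06-2X/def2-TZVP//B3LYP-D3(BJ)/def2-SVP gives a barrier, counted from the separated molecules, that is 6.2 kcal/mol higher, in electronic energy in the gas phase.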